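`C[C:7](CC1OCCO1)=[O+:4][BH3-:8]`

The bond to be made is H8-C7 and the bond to be broken is B8-H8, both in the labelled reaction `C[C:7](CC1OCCO1)=[O+:4][BH3-:8]>>C[C@@H:7](CC1OCCO1)[O:4][BH2:8]`. The step drawn here, read from left to right, is a hydride shift from boron to carbon in the Lewis adduct of a borane and a carbonyl compound. The reactant is a single molecule with two formal charges: a positive one on O4 and a negative one on B8. O4 is the bridging atom, bonded to C7 by a double bond and to B8 by a single bond. B8 bears three hydrogens, of which H8 is the one that moves; the other two stay on boron through the step. C7, the carbonyl carbon, has three neighbours: O4, a methyl group and a methylene group. That methylene group links C7 to the acetal carbon of a five-membered dioxolane ring, whose two oxygens are joined by a two-carbon bridge. The acetal carbon carries one hydrogen, and the ring holds none of the named atoms. B8 and C7 are both bonded to O4, so B8 is two bonds away from C7 in the reactant. In the step, H8-C7 forms, B8-H8 breaks, and C7-O4 drops to a single bond. B8-O4 is drawn as a single bond on both sides. The product, `[BH2:8][O:4][C@@H:7](C)CC1OCCO1`, is neutral: C7 now bears the former H8, O4, the methyl group and the methylene group, four different substituents, and is drawn with a defined configuration, while O4 links C7 to B8, which keeps two hydrogens. Counted from the reactant at its lowest located minimum; in this class one molecule passes through the saddle point; all at B3LYP-D3(BJ)/def2-SVP in the gas phase, the geometries and harmonic frequencies too. The energy that vibrations keep at absolute zero, the zero-point energy, differs between starting point and saddle point: that difference is added. A correction of -1.2 kcal/mol leads from 16.4 kcal/mol in electronic energy to 15.2 kcal/mol with zero-point energy. Four in five of 177 counted reactions of the class show a correction from -1.2 kcal/mol to -0.7 kcal/mol, median -0.9 kcal/mol. Among these reactions a correction of -0.9 kcal/mol brought the electronic barrier to the one with zero-point energy, within a margin of 0.3 kcal/mol, in at least four cases in five. Here: 15.5 kcal/mol with the median correction, 15.2 kcal/mol by the calculation: 0.3 kcal/mol apart, inside the margin.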